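In `C[C@@H:1]1[C:4](=O)[CH:5]=[C:2]1C1CC1>>C/[CH:1]=[C:2](\C1CC1)[CH:5]=[C:4]=O` the C4-C1 bond breaks and the ring opens; in the same step C5-C2 drops to a single bond, C4-C5 rises to a double bond and C2-C1 rises to a double bond. The reactant is a cyclic ketone whose four-membered carbon ring holds one carbon-carbon double bond. Its carbonyl carbon is C4, bonded to C1 and C5. C5 carries one hydrogen and is joined to C2, the ring carbon that bears a cyclopropyl group. C1, the stereogenic centre of the reactant, carries a methyl group and one hydrogen and stands between C2 and C4. The product is an open chain in which C4 has the oxygen and C5 as its two neighbours, each through a double bond. The double bond at C1 is new and stereogenic, with the methyl group trans to C5.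

40 reactions that we have computed ourselves make up a card (a summary in numbers, counted over reactions of one class) of this reaction's class: each is, as drawn, an electrocyclic ring opening of a cyclobutenone to a vinylketene; without exception they start from a 4-methylcyclobutenone with a group at position 3; where a reaction has more than one path, the card counts the one that forms the new stereogenic double bond in the (E) form. At ωB97M-V/def2-TZVP//B3LYP-D3(BJ)/def2-SVP in the gas phase, all energies are electronic; a barrier counts from the minimum at the reactant end of the path. The card's barriers have a median of 31.4 kcal/mol; eight of ten lie between 28.8 kcal/mol and 32.1 kcal/mol. The card's test on itself: each member is left out in turn and given the median of the others; the mean absolute error is 1.0 kcal/mol, and 78% of the estimates lie within two kcal/mol. For this reaction the estimate, the median of the other members, is 31.4 kcal/mol. This reaction's barrier from the calculation itself is 27.4 kcal/mol. That lies under the lower end of the span of the card's middle eight tenths. At 4.0 kcal/mol too high, the estimate's miss is larger than the card's mean error of 1.0 kcal/mol. At the saddle point, C4-C1 spans 2.09 Å to 2.14 Å over the card's middle eight tenths, is estimated at 2.11 Å and calculated at 2.09 Å.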